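Which bonds between named atoms have to be made and broken in `[CH3:9][OH:4].FC(F)(F)[C:6](C1OCCO1)=[O:8]>>[CH2:9]=[O:4].FC(F)(F)[C@H:6](C1OCCO1)[OH:8]`?

The step drawn here, read from left to right, is an uncatalysed transfer of two hydrogens from an alcohol to a carbonyl group. Two bonds form, H9-C6 and H4-O8. Two bonds break, H9-C9 and O4-H4.

Which atom hands over which hydrogen? The alcohol is methanol, `[CH3:9][OH:4]`. Its C9 bears three hydrogens, H9 among them, and its O4 bears H4. C9 hands H9 to C6, and O4 hands H4 to O8.

What sits at the reacting atoms of the carbonyl partner? This partner is the ketone `[O:8]=[C:6](C1OCCO1)C(F)(F)F`, with C6 double-bonded to O8. C6 also bears a trifluoromethyl group and a five-membered ring that holds two oxygens. The ring is attached through its carbon between those two oxygens.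

What is new in the products? C9-O4 rises to a double bond. That gives formaldehyde, `[CH2:9]=[O:4]`. C6-O8 drops to a single bond. The other product is the secondary alcohol `[OH:8][C@@H:6](C1OCCO1)C(F)(F)F`: C6 now bears the former H9, O8 bears the former H4, and the four groups on C6 are all different, with one configuration drawn.

The two barriers are taken from the separated molecules; one level serves throughout, B3LYP-D3(BJ)/def2-SVP in the gas phase, for geometries and harmonic frequencies too; in this class two molecules meet at the saddle point. Zero-point energy is what a molecule's vibrations keep at absolute zero; a barrier takes in its change from starting point to saddle point. With zero-point energy the barrier of this step reads 11.2 kcal/mol, in electronic energy 13.8 kcal/mol: they differ by the correction, -2.6 kcal/mol. Among 131 steps of this class the correction runs from -2.9 kcal/mol to -2.0 kcal/mol in four cases of five, with -2.4 kcal/mol as its median; the step told here lies inside that range. For a further step of the class: its electronic barrier less 2.4 kcal/mol, margin 0.5 kcal/mol: enough in at least four of five counted steps. Tried on this step: 13.8 kcal/mol with 2.4 kcal/mol taken off comes to 11.4 kcal/mol; the calculation gives 11.2 kcal/mol: 0.2 kcal/mol off, inside the margin. With the geometries unchanged, a better level, ωB97M-V/def2-TZVP, gives this step an electronic barrier of 23.6 kcal/mol.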